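What has to change in `C[C:1](=O)[C@@H:5](N)/[C:9](N)=[CH:8]\C>>C[C:1](=O)[C@H:8](C)/[C:9](N)=[CH:5]\N`?

C1-C8 has to be made and C5-C1 has to be broken. What is called its class here: steps of two public data sets, computed anew, whose bonds form, break and change in order between the same elements and in the same pattern as this one's.

Start with the reactant, an open-chain ketone. C1 is the carbonyl carbon: it carries the oxygen by a double bond and a methyl group, and its third bond goes to C5. C5 is a saturated carbon holding one hydrogen, an amino group, C1 and C9, four different groups as drawn. C9 bears a second amino group and is joined to C8 by the carbon-carbon double bond. C8, the other end of that double bond, holds one hydrogen and a methyl group.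

Now read along the chain C5, C9, C8. These three carbons form the unit that changes, and the acetyl group stands on its C5 end. In this step C5-C1 breaks and C1-C8 forms. C5-C9 rises to a double bond, and C9-C8 drops to a single bond. All four changes belong to the same step. At the saddle point, C1, C5, C9 and C8 form a ring of four atoms.

Several things stay where they are: the carbon-oxygen double bond on C1, the methyl group on C1, the methyl group on C8, both amino groups, and the hydrogens on C5 and C8.

In the product, C8 is the saturated carbon, bearing its hydrogen, its methyl group, the acetyl group and C9, four different groups as drawn. The new double bond joins C9 to C5, and C5 holds its hydrogen and its amino group there.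

Barriers from the minimum at the reactant end of the path, in electronic energy, in the gas phase, on geometries optimised at B3LYP-D3(BJ)/def2-SVP. This step's barrier reads 45.2 kcal/mol at B3LYP/def2-SVP and 45.1 kcal/mol at B3LYP-D3(BJ)/def2-SVP, a move by -0.1 kcal/mol. Of its class 808 steps are computed alike: for them that move has a median of -0.4 kcal/mol, and eight of ten lie between -1.4 kcal/mol and +0.4 kcal/mol: this step lies inside that span. A small median move, -0.4 kcal/mol: what counts on a next step of this class computed alike is the allowance, 1.0 kcal/mol around the barrier at B3LYP/def2-SVP with the median added: it held in eight of ten or more of these steps. This step's own sum, 44.8 kcal/mol, misses its barrier at B3LYP-D3(BJ)/def2-SVP by 0.3 kcal/mol: within the allowance; without the median added the miss is 0.1 kcal/mol; this step is itself among the 808 steps counted.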